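The forecaster could see the two drawn reactants, the product, the list of bonds that change, and the method to be applied; it could see no energy, no length and no bond order. The reaction is `C[C:5](C)=[N+:2]=[CH-:9].C#[CH:7]>>C#[C:7][C:5](C)(C)[N:2]=[CH2:9]`. Partner A is `[CH-:9]=[N+:2]=[C:5](C)C`, which bears N2, C5 and C9, and partner B is `C#[CH:7]`, which bears H7 and C7. As drawn, C9 carries a formal negative charge, N2 a formal positive charge, and C5 bears two methyl groups. On the way to `C#[C:7][C:5](C)(C)[N:2]=[CH2:9]`, C9-H7 forms, C5-C7 forms, and C7-H7 breaks.

The forecaster reasoned that C9 would act as a base toward the hydrogen of the alkyne. It reasoned that C7 would then take on carbanion character and would be caught by C5, which the forecaster pictured as the electrophilic end. The step was expected to release energy, since a dipolar arrangement would be exchanged for a new carbon-carbon single bond and an ordinary imine. The forecaster thought the hydrogen acidic, and it expected this to keep the barrier moderate. It also expected delocalisation in the ylide and the bending of two linear partners to keep that barrier from vanishing. For the geometry, the forecaster expected the hydrogen transfer to be under way while the carbon-carbon distance would still be long, since the carbon with the two methyl groups should approach late. The forecaster judged that the carbon-carbon coordinate would look like the reactants and that the hydrogen coordinate would be intermediate. From these two judgements it concluded that the transition state would be central.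

The geometry of the saddle point comes before any energy. The carbon-carbon contact appears in the optimised structure as C5-C7 measuring 2.04 Å at the transition state, against C5-C7 measuring 1.48 Å at the product end of the path. On this distance, the blind forecast of 2.30 Å for C5-C7 at the transition state is 0.26 Å longer than the calculated value. The bond from the alkyne carbon to hydrogen starts as C7-H7 measuring 1.08 Å at the reactant end of the path, and the calculation finds C7-H7 measuring 1.21 Å at the transition state. The forecast of 1.32 Å for C7-H7 is 0.11 Å longer than the calculated value and counts as a hit. The hydrogen's new partner is still distant, with C9-H7 measuring 1.65 Å.

The height of the saddle point needs a convention: what follows is electronic energy at M06-2X/def2-TZVP on geometries from B3LYP-D3(BJ)/def2-SVP in the gas phase wherever nothing else is named, with each barrier counted from the separated molecules. The geometry level itself yields a barrier in electronic energy above the separated molecules at B3LYP-D3(BJ)/def2-SVP in the gas phase that comes to 11.4 kcal/mol. The single-point energy then provides a barrier in electronic energy above the separated molecules at M06-2X/def2-TZVP//B3LYP-D3(BJ)/def2-SVP in the gas phase that comes to 16.0 kcal/mol. For the height of the barrier, the blind forecast of 18.0 kcal/mol for the barrier in electronic energy above the separated molecules at M06-2X/def2-TZVP//B3LYP-D3(BJ)/def2-SVP in the gas phase lies 2.0 kcal/mol over the calculated value and counts as a hit.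

The remaining question is how far the bonds have come at the saddle point. Here by bond order is meant the Wiberg bond order in the IAO basis, by charge the IAO charge, at B3LYP-D3(BJ)/def2-SVP. For the two bonds to hydrogen, C9-H7 has made 27% of its change in bond order at the transition state, and C7-H7 has made 26% of its change in bond order. For the carbon-carbon bond, C5-C7 has made 38% of its change in bond order. On this measure, the forecaster's guess that the hydrogen transfer would run ahead of the carbon-carbon bond does not hold. Over all of them, the three forming and breaking bonds have made 31% of their change in bond order on average. As to the place of the saddle point along the path, the blind forecast that the transition state would be central does not hold: the saddle point is early.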